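The propyl member: `CCC[C:5](=[C:8]=[O:6])[C:7](C)=[O:3].[CH:9]#[CH:2]>>CCC[c:5]1[c:8](=[O:6])[cH:2][cH:9][o:3][c:7]1C`

The dimethoxymethyl member: `COC(OC)[C:5](=[C:8]=[O:6])[C:7](C)=[O:3].[CH:9]#[CH:2]>>COC(OC)[c:5]1[c:8](=[O:6])[cH:2][cH:9][o:3][c:7]1C`

The pair shown is made of two reactions of a single class: each time, from left to right as drawn, a [4+2] cycloaddition of an alpha-oxoketene with an alkyne to a 4H-pyran-4-one.

Same in both reactions: one partner on the left-hand side is the alkyne, with C9 and C2 joined by a triple bond. The other partner is the alpha-oxoketene: C5 is double-bonded to C8, C8 is double-bonded to O6, and C5 also carries C7, which holds a methyl group and is double-bonded to O3. The right-hand side is one molecule, a six-membered ring running O3, C9, C2, C8, C5, C7 and back to O3, with O6 as the carbonyl oxygen on C8. Two bonds are new: O3-C9 and C8-C2. No bond is gone outright. C5-C8 drops to a single bond, O3-C7 drops to a single bond, C7-C5 rises to a double bond, and C9-C2, triple on the left, is a double bond on the right. The one group that differs is the substituent on C5: a propyl group in the propyl member, a dimethoxymethyl group in the dimethoxymethyl member. It stands on C5 on both sides, an atom whose bonds to C7 and C8 change and which itself takes on no new bond. That puts the group next to C8, one end of the new bond C8-C2, and in the ring C5 lies between C7 and C8.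

The level B3LYP-D3(BJ)/def2-SVP and electronic energy are common to the four reaction energies; one definition serves both members: right-hand side less left-hand side, taken between the separate, relaxed molecules of the two sides; the structures of reactants and products were optimised once, in the gas phase, and both media use them; lower means further towards the negative; at 1.0 kcal/mol or less apart, two reaction energies are too close to call.

In the gas phase, -65.8 kcal/mol is computed as the reaction energy of the propyl member, -64.9 kcal/mol as that of the dimethoxymethyl member; the two differ by 0.9 kcal/mol: too close to call.

Taken in a conductor-like polarizable continuum model of acetonitrile, the reaction energy is -64.5 kcal/mol in the propyl member's case and -63.2 kcal/mol in the dimethoxymethyl member's: a difference of 1.3 kcal/mol, and the propyl member lies lower.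

On paper, the dimethoxymethyl member's reaction forwards and the propyl member's backwards add up to an exchange, whose energy is the dimethoxymethyl member's reaction energy less the propyl member's.

Between the gas phase and the conductor-like model of acetonitrile the shifts in reaction energy are +1.3 kcal/mol for the propyl member, +1.7 kcal/mol for the dimethoxymethyl member; the difference reads +0.9 kcal/mol in the gas phase and +1.3 kcal/mol in the conductor-like model of acetonitrile and so changes by 0.4 kcal/mol.

For 333 counted pairs from 229 reactions of the class, a reaction energy shifts by 0.9 kcal/mol in the median, a difference by 0.4 kcal/mol (sizes only); eight in ten differences change by 1.1 kcal/mol at most; ranking is possible in the gas phase for 217 pairs: in the conductor-like model of acetonitrile the ranking comes out the same in 196, opposite in 1, too close to call in 20; the pairs counted for the class include this pair.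

On a further pair from this class, carry the difference in the gas phase over unchanged; eight times out of ten the difference in the conductor-like model of acetonitrile lies within 1.1 kcal/mol of that; the lower member stays the lower in 196 of 217 pairs that can be ranked; single reaction energies are shifted at least twice as much, 0.9 kcal/mol against 0.4 kcal/mol in the median; whether the continuum model is right in itself, these counts do not say.

This pair's own difference changes by 0.4 kcal/mol between the two settings, within the rule's 1.1 kcal/mol; in the gas phase no lower member can be named, while in the conductor-like model of acetonitrile the propyl member lies lower.

How often such an estimate holds was counted on some computed cases of the class; for further cases it may hold less often.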